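`COc1cccc(-c2cc(OC)c3c(c2)[CH2:4][N:5]([C:3](=[O:1])[CH:2](C)[CH3:7])[CH2:6]CO3)c1`

The part that moves is the bond C3-N5, which joins the carbonyl carbon C3 to the ring nitrogen N5: `COc1cccc(-c2cc(OC)c3c(c2)[CH2:4][N:5]([C:3](=[O:1])[CH:2](C)[CH3:7])[CH2:6]CO3)c1`. No bond forms or breaks: this is a rotation around the carbon-nitrogen bond of a tertiary amide. On one end of this axis, C3 carries O1 and C2, the branching carbon of an isopropyl group that ends in C7 and a second methyl. On the other end, N5 carries the ring methylenes C4 and C6. C4 is attached to the fused arene, and C6 leads through a further methylene to the ring oxygen. The arene also bears a methoxy group and a methoxyphenyl group. Geometries and energies were computed with OrbMol v2, which is a neural network potential.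

Working from a note on the starting form, the drawing and the kind of step, with no number in view, the forecaster reasoned that the twist had to break the donation of the nitrogen lone pair into the carbonyl, the source of the partial double bond. A tertiary amide in the gas phase, with nothing around it to stabilise its polar planar form, was taken to need a substantial barrier. The branched isopropyl group was judged to press against whichever ring methylene lay on its side, straining the planar minimum more than the twisted saddle, where nitrogen pyramidalises and the substituents move apart, and this placed the barrier slightly below that of a simple acetyl amide. The ring was thought to tie back the substituents on nitrogen, easing crowding a little and keeping the two saddle routes alike. The rotamers differed only in which methylene faced the oxygen and which faced the isopropyl group, and with benzylic C4 and C6 of the flexible ethylene link alike in local bulk, the forecaster expected the end form to lie only slightly higher. At the saddle, the lost donation was expected to stretch the axis almost to a single bond.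

Barriers start from the first minimum, in gas-phase electronic energy. The path from the drawn form climbs to a saddle point 11.0 kcal/mol above the start. The path started from a single initial conformer. Counted from the start, the final form is 4.0 kcal/mol lower. The path also has a return barrier of 15.0 kcal/mol. C6 and C4 trade places: C6 is on the side of O1 before the turn, C4 after the turn. Two torsions about the axis trace the turn. The dihedral angle O1-C3-N5-C6 runs from about -5° through 60° at the saddle point to about -170°. The dihedral angle O1-C3-N5-C4 runs from about 170° before the turn to -63° in the transition structure and to about -5° after the turn. At the saddle point both groups on N5 lean toward O1, one on each face of the carbonyl plane. C3-N5 is 1.37 Å before the turn, 1.45 Å at the saddle point and 1.37 Å after the turn. C3-O1 moves from 1.22 Å through 1.20 Å at the saddle to 1.22 Å. The sum of the three bond angles at N5 is 360° before the turn, about 330° in the transition state and 358° after the turn. The group joined through C3-C2 turns as well: before the turn the torsion N5-C3-C2-C7 is about -65°, at the transition state 173°, after the turn about 75°. Only one of the two paths over the top was computed. All the geometries above belong to the path traced here. OrbMol v2 approximates ωB97M-V in def2-TZVPD.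

Set against these results, the forecast stands as follows. For the barrier the guess was 15.5 kcal/mol, 4.5 kcal/mol too high. For end minus start the forecast stood at 0.3 kcal/mol, 4.3 kcal/mol too high. For the axis at the transition state the guess, 1.45 Å, equals what was computed.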